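How does this sulfonium ylide change, atom by atom, and what should I carry over to a further step of its kind?

The groups at the reacting atoms can be read straight from the drawing: `COC[C:3](=[CH2:6])[CH2:5][S@@+:8](C)[CH-:4]C(=O)OC>>COC[C:3]([CH2:6][C@@H:4](C(=O)OC)[S:8]C)=[CH2:5]`. As drawn, from left to right, this step is a [2,3]-sigmatropic rearrangement of an allylic sulfonium or ammonium ylide.

On the left stands the ylide. S8 carries a formal positive charge and three carbon partners: a methyl group, the methylene carbon C5, and C4. C4 carries the formal negative charge, one hydrogen and a methyl ester group. C5 is bonded to C3, and C3 bears a methoxymethyl group and a double bond to the terminal methylene C6. On the right stands a neutral sulfide, with no formal charge on any atom. Its C4 is bonded to hydrogen, the ester group, S8 and C6, and the drawing gives this carbon a defined configuration. The new bond is C6-C4, which joins the methylene end to the ylide carbon. C5-S8 breaks, and S8 ends up with two carbon partners, its methyl group and C4. C3-C5 rises to a double bond, which makes C5 the terminal methylene of the product, and C6-C3 drops to a single bond.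

Electronic energies in the gas phase are used throughout; one set of geometries, optimised at B3LYP-D3(BJ)/def2-SVP, serves both levels; by reaction energy is meant the difference between the reactant and the product, each at its lowest located minimum. At B3LYP-D3(BJ)/def2-SVP this step's reaction energy is -38.9 kcal/mol; at B3LYP-D3(BJ)/def2-TZVP it is -32.9 kcal/mol: the reaction energy shifts by +6.0 kcal/mol. Within the class, over 43 counted steps, shifts run from +1.6 kcal/mol to +6.2 kcal/mol in eight cases of ten, with a median of +5.6 kcal/mol; among those counted, this step lies inside that span. Given a further step of the class, its reaction energy at B3LYP-D3(BJ)/def2-SVP plus 5.6 kcal/mol stands for the one at B3LYP-D3(BJ)/def2-TZVP, allowing 4.0 kcal/mol, as far as that span reaches from the median; the margin is on the shift between the two levels alone, not on how accurate either level is. Applied to this step, the rule turns -38.9 kcal/mol into -33.3 kcal/mol (plus 5.6 kcal/mol), against -32.9 kcal/mol at B3LYP-D3(BJ)/def2-TZVP; the difference, 0.4 kcal/mol, is inside the margin.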